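The forecaster could see the two structures, the list of bonds that change, and the level and medium asked for; no energy, length or bond order lay before it. The reaction is `ON(O)CC[N:3]=[O:5].[NH3:2]>>ON(O)CC[N:3]([OH:5])[NH2:2]`. In the drawn structures N3-N2 forms, O5-H2 forms and N2-H2 breaks, and the four reacting atoms close a ring of four at the transition state. For naming, partner A is `[NH3:2]`, which bears N2 and H2, and partner B is `[O:5]=[N:3]CCN(O)O`, which bears N3 and O5.

How high should the barrier be? The forecaster reasoned that a proton passed along a bent path inside a small ring would be costly. It reasoned that the double bond of the nitroso group would have to give way before the new single bonds could pay for it. The forecaster thought that an electrophilic nitroso nitrogen and a competent nucleophile would keep the cost within bounds, and that the dihydroxyamino group two carbons away would change this only slightly. The forecaster argued that the lack of any second molecule to relay the proton would leave the price of the four-membered ring unrelieved.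

Where should the proton stand? The forecaster pictured the transfer as caught midway, with the old bond to nitrogen expected to be stretched but unbroken. It reasoned that the new bond to oxygen would be partly made at a similar distance.

What should the transition state look like as a whole? The forecaster reasoned that the breaking and forming bonds would be comparably developed, and that the nitrogen-oxygen bond would have given up only part of its double-bond character. The saddle point was therefore expected near the middle of the path.

Now the geometry of the calculated saddle point, starting with the bond that breaks. The ammonia begins with N2-H2 at 1.02 Å at the reactant end of the path, and the calculation gives N2-H2 at 1.14 Å at the transition state. On this length: the forecast of 1.30 Å for N2-H2 came out 0.16 Å too long.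

The other side of the proton is the oxygen. The calculation gives O5-H2 at 1.51 Å, against O5-H2 at 0.97 Å at the product end of the path. On this length: the blind forecast of 1.28 Å for O5-H2 at the transition state came out 0.23 Å too short.

How far has each bond come? A word on the measures: the bond orders are of Wiberg's kind, in the IAO basis and the charges are IAO charges, at B3LYP-D3(BJ)/def2-SVP. By these measures N3-N2 has made 87% of its change in bond order at the transition state, while N2-H2 has made 33% of its change in bond order and O5-H2 has made 30% of its change in bond order. The bonds are thus less evenly developed than the forecaster expected, with N3-N2 well ahead of both bonds to the proton. As for the sequence, along the path N3-N2 changes before N2-H2, and along the path O5-H2 lags behind N3-N2. Over the set, on average the three forming and breaking bonds stand at 50% of their change in bond order at the transition state. On the place of the saddle point: the blind forecast that the transition state would be central holds: the saddle point is central.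

How does charge move between the two molecules? The calculation finds that partner A has given up 0.54 e of charge at the transition state.

What does the climb cost? On the convention, barriers are counted from the separated molecules; unless something else is named they are given in electronic energy, in the gas phase, at ωB97M-V/def2-TZVP//B3LYP-D3(BJ)/def2-SVP. At the level of the geometry, the 11.4 kcal/mol of electronic energy to distort partner A, the 26.8 kcal/mol of electronic energy to distort partner B and the electronic interaction energy of -3.5 kcal/mol between them add up to the barrier of 34.7 kcal/mol in electronic energy above the separated molecules at B3LYP-D3(BJ)/def2-SVP in the gas phase. With the energy refined, the calculation gives a 36.6 kcal/mol barrier in electronic energy above the separated molecules at ωB97M-V/def2-TZVP//B3LYP-D3(BJ)/def2-SVP in the gas phase. On the barrier: the blind forecast of 36.0 kcal/mol for the barrier in electronic energy above the separated molecules at ωB97M-V/def2-TZVP//B3LYP-D3(BJ)/def2-SVP in the gas phase came out 0.6 kcal/mol too low, which counts as a hit.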